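Exam question: which bonds change, and between which atoms, in the step `[H]/N=[C:9]1\[C:7](=O)[NH:3][CH2:2]1>>[NH:3]=[CH2:2].N=[C:9]=[C:7]=O`? The ring in which the bonds change is the four-membered ring of the reactant, made up of C2, N3, C7 and C9. A class here gathers steps in which the same bonds change; in this step a carbon-carbon bond breaks, a carbon-nitrogen bond breaks, a carbon-carbon single bond becomes a double bond and a carbon-nitrogen single bond becomes a double bond; its fellow members are steps that start from one molecule, from two public data sets, recomputed here. The class takes in which changing bonds share an atom and leaves out all else in a structure; in size the members go up to 9 non-hydrogen atoms. The reactant is a four-membered lactam. C2 is a methylene carbon with two hydrogens, joined to N3 and to C9. N3 is the amide nitrogen, bears one hydrogen and is joined to C2 and to C7. C7 is the carbonyl carbon of the lactam, with its oxygen doubly bonded outside the ring. C9 carries an imino group outside the ring, whose nitrogen is doubly bonded to C9 and bears one hydrogen. C2-C9 breaks and N3-C7 breaks, on opposite sides of the ring, and the one molecule parts into two. C2-N3 rises to a double bond in methanimine, `C=N`. C7-C9 rises to a double bond in the open chain `N=[C:9]=[C:7]=O`, where C9 now bears the imino nitrogen and C7 the oxygen, and each of these two carbons has two double bonds. One level throughout, B3LYP-D3(BJ)/def2-SVP, gas phase, geometries and harmonic frequencies included; in this class one molecule passes through the saddle point; each barrier is taken from the minimum at the reactant end of the path. To the electronic barrier is added the change in zero-point energy, the energy that a molecule's vibrations keep even at absolute zero. This step's barrier goes from 76.2 kcal/mol in electronic energy to 72.0 kcal/mol with zero-point energy: by -4.2 kcal/mol. The class is counted over 77 steps: their median correction is -3.1 kcal/mol, and four in five of them fall between -3.9 kcal/mol and -1.9 kcal/mol; the step told here lies under that range. For a further step of the class: its electronic barrier less 3.1 kcal/mol, margin 1.2 kcal/mol: enough in at least four of five counted steps. For this step the median correction gives 73.1 kcal/mol, the computed barrier 72.0 kcal/mol: a gap of 1.1 kcal/mol, inside the margin; the margin is the longer of that range's two sides from the median, so a step beyond the end nearer the median can still lie inside it.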